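Read from the drawn structures, the reactant `C1[C@H]2[NH:6][C@H:9]2[C@H:8]1[OH:4]` is a bicyclic amino alcohol in which a three-membered ring holding N6 shares an edge with a four-membered carbon ring. C9 belongs to both rings: it is bonded to N6 on one side and to C8 on the other. C8 carries the hydroxyl group, whose oxygen is O4 and whose hydrogen is H4. The nitrogen N6 bears one hydrogen of its own and stands two bonds away from C8, by way of C9.

The product `C([C@H]1[NH2+:6][CH-:9]1)[CH:8]=[O:4]` keeps the three-membered ring and has lost the four-membered one. Four changes link the two drawings. The O4-H4 bond breaks, and the N6-H4 bond forms, so the hydroxyl hydrogen ends on nitrogen. The C8-C9 bond breaks, which opens the carbon ring and leaves C8 at the end of a chain. The O4-C8 bond rises to a double bond, so C8 becomes the carbon of an aldehyde group. As drawn, N6 now carries two hydrogens and a positive formal charge, and C9 carries a negative formal charge next to it. At the saddle point the reacting atoms N6, H4, O4, C8 and C9 form a ring of five atoms.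

The saddle point and the minima on both sides of it were optimised at B3LYP-D3(BJ)/def2-SVP, and every other level enters as a single point on those geometries. Three questions are then open. How high is the barrier at the geometry's own level? What do the other levels give for the same step? And by how much does each of them move the number?

On conventions, what follows is electronic energy at B3LYP-D3(BJ)/def2-SVP in the gas phase wherever nothing else is named, with each barrier counted from the minimum at the reactant end of the path. For the hydrogen transfer with ring opening, the calculation gives a 34.7 kcal/mol barrier in electronic energy above the minimum at the reactant end of the path at B3LYP-D3(BJ)/def2-SVP in the gas phase. With the dispersion term left off, the calculation gives a 35.3 kcal/mol barrier in electronic energy above the minimum at the reactant end of the path at B3LYP/def2-SVP//B3LYP-D3(BJ)/def2-SVP in the gas phase. Next in the series stands a 39.6 kcal/mol barrier in electronic energy above the minimum at the reactant end of the path at M06-2X/def2-TZVP//B3LYP-D3(BJ)/def2-SVP in the gas phase. The fourth value is a 38.8 kcal/mol barrier in electronic energy above the minimum at the reactant end of the path at ωB97M-V/def2-TZVP//B3LYP-D3(BJ)/def2-SVP in the gas phase.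

The reaction energies are taken in the same order of levels. The calculation gives a reaction energy in electronic energy between the minima at the two ends of the path at B3LYP-D3(BJ)/def2-SVP in the gas phase that comes to 32.2 kcal/mol. It then gives a reaction energy in electronic energy between the minima at the two ends of the path at B3LYP/def2-SVP//B3LYP-D3(BJ)/def2-SVP in the gas phase that comes to 32.8 kcal/mol. The third entry is a reaction energy in electronic energy between the minima at the two ends of the path at M06-2X/def2-TZVP//B3LYP-D3(BJ)/def2-SVP in the gas phase that comes to 35.9 kcal/mol. The series closes with a reaction energy in electronic energy between the minima at the two ends of the path at ωB97M-V/def2-TZVP//B3LYP-D3(BJ)/def2-SVP in the gas phase that comes to 34.7 kcal/mol.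

There remain the shifts against the geometry's own level. As for dispersion, at B3LYP-D3(BJ)/def2-SVP, in electronic energy, the D3(BJ) dispersion term moves the barrier, counted from the minimum at the reactant end of the path, by 0.6 kcal/mol, which counts as about the same. For the next level, going from B3LYP-D3(BJ)/def2-SVP to M06-2X/def2-TZVP//B3LYP-D3(BJ)/def2-SVP, in electronic energy in the gas phase, raises the barrier, counted from the minimum at the reactant end of the path, by 4.9 kcal/mol. Finally, going from B3LYP-D3(BJ)/def2-SVP to ωB97M-V/def2-TZVP//B3LYP-D3(BJ)/def2-SVP, in electronic energy in the gas phase, raises the barrier, counted from the minimum at the reactant end of the path, by 4.1 kcal/mol.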